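What has to be made and what has to be broken, atom by atom, in `O=[N+]([O-])c1cccc(-c2cc[n:5][c:9]([N:6]=[N+:8]=[N-:7])c2)c1>>O=[N+]([O-])c1cccc(-c2cc[n:5]3[n:7][n:8][n:6][c:9]3c2)c1`?

As drawn, from left to right, this step is an azide-tetrazole ring closure.

Start with the bonds: N5-N7 forms, and no bond breaks. This new bond joins the pyridine nitrogen N5 to N7, the terminal nitrogen of the azide group. On the left, the molecule is a pyridine with two substituents. C9, the ring carbon next to N5, carries the azide group, a chain that runs from C9 through N6 and N8 to N7, drawn with a positive charge on N8 and a negative charge on N7. N5 has two ring neighbours, C9 and a ring carbon bearing hydrogen, and no substituent. The ring carbon para to N5 carries a phenyl ring, and that phenyl ring has a nitro group meta to the link between the two rings.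

On the right, the product is a fused bicycle. It consists of a six-membered ring and a five-membered ring that share two atoms. The tetrazole ring runs through N5, N7, N8, N6 and C9, and N5 and C9 are the shared atoms. N5 has three ring neighbours here, and N7 has two. C9-N6, drawn single on the left, gains double-bond character on the right. The drawing of the tetrazole ring carries no formal charges.

Each reaction energy is taken between the reactant and the product, each at its lowest located minimum; the energies are electronic, in the gas phase; the two levels differ in how the energy is computed, not in the structures: the geometries are those of B3LYP-D3(BJ)/def2-SVP.

This step's reaction energy is 2.6 kcal/mol at B3LYP/def2-SVP and 1.8 kcal/mol at B3LYP-D3(BJ)/def2-SVP; the shift is -0.8 kcal/mol.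

In this class, with 401 steps counted, the median shift is -0.8 kcal/mol and eight of ten fall between -1.2 kcal/mol and -0.3 kcal/mol; among those counted, this step lies inside that span.

Given a further step of the class, the estimate of the reaction energy at B3LYP-D3(BJ)/def2-SVP is the value at B3LYP/def2-SVP less 0.8 kcal/mol, allowing 0.5 kcal/mol, as far as that span reaches from the median; it is the shift's spread that the margin measures: how near either level comes to the true value is another matter.

On this step 2.6 kcal/mol less 0.8 kcal/mol gives 1.8 kcal/mol, which is the value computed at B3LYP-D3(BJ)/def2-SVP to the tenth. B3LYP-D3(BJ)/def2-SVP puts this step's reaction energy too high: on the same geometries ωB97M-V/def2-TZVP gives -3.7 kcal/mol. In electronic energy the step is therefore downhill, not uphill.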